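Notes to self on `O[CH:9]=[O:6].C/[CH:5]=[C:3](/C)N>>C[CH:5]1[O:6][CH:9](O)[C:3]1(C)N`. Start with what sits where. In `C/[CH:5]=[C:3](/C)N`, C3 carries an amino group and a methyl group; its neighbour C5 carries a methyl group and a hydrogen. In `O[CH:9]=[O:6]`, C9 carries a hydroxyl group and a hydrogen and is double-bonded to O6. The product `C[CH:5]1[O:6][CH:9](O)[C:3]1(C)N` is a four-membered ring made of C3, C5, O6 and C9.

Reading the bonds off the drawings: C3-C9 forms and C5-O6 forms. C3-C5 drops to a single bond, and C9-O6 drops to a single bond. At the saddle point the reacting atoms form a ring of four atoms. All substituents stay where they were; the hydroxyl group ends up on the ring carbon C9, next to the carbon that holds the amino group.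

The geometries come from B3LYP-D3(BJ)/def2-SVP; every other level named below is a single point on those structures. Convention for the energies: the level is B3LYP-D3(BJ)/def2-SVP in the gas phase and the energies are given in electronic energy, unless something else is named; a barrier is counted from the separated molecules.

Open questions for these notes. How high is the barrier at the geometry's own level? What do the other levels give for the same step? What does the dispersion term do here?

Barriers, one level after another: with the saddle point and the minima on both sides kept as optimised at B3LYP-D3(BJ)/def2-SVP, the barrier in electronic energy above the separated molecules in the gas phase comes to 58.0 kcal/mol at B3LYP-D3(BJ)/def2-SVP, 63.8 kcal/mol at B3LYP/def2-SVP and 58.0 kcal/mol at ωB97M-V/def2-TZVP.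

On the dispersion term by itself, at B3LYP-D3(BJ)/def2-SVP, in electronic energy, the D3(BJ) dispersion term lowers the barrier, counted from the separated molecules, by 5.8 kcal/mol.

Then the shift against the geometry's own level: going from B3LYP-D3(BJ)/def2-SVP to ωB97M-V/def2-TZVP//B3LYP-D3(BJ)/def2-SVP, in electronic energy in the gas phase, moves the barrier, counted from the separated molecules, by 0.1 kcal/mol, which counts as about the same.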